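The ring of atoms in which the bonds change can be traced in this reaction: `CC(=O)[CH:4]=[N+:7]=[N-:3].C[C:2](C1CC1)=[CH2:9]>>CC(=O)[C@H:4]1[N:7]=[N:3][C@:2](C)(C2CC2)[CH2:9]1`. The step drawn here, read from left to right, is a 1,3-dipolar cycloaddition of a diazo compound to an alkene. At the transition state the reacting atoms form a ring of five atoms: C4, N7 and N3 from the diazo compound, C2 and C9 from the alkene. In the diazo compound, C4 carries one hydrogen and an acetyl group. C4 is joined to N7 by a double bond, and N7 is joined to N3 by a second double bond, as drawn. N7 carries a formal positive charge, N3 carries a formal negative charge, and N3 is the end of the chain. The alkene has its double bond between C2 and C9. C9 is a methylene end with two hydrogens. C2 has no hydrogen: it carries a methyl group and a cyclopropyl group, a three-membered ring in which no bond changes as drawn. The acetyl, methyl and cyclopropyl groups all stand outside the ring of reacting atoms. Two bonds form. C4-C9 joins the carbon end of the diazo compound to the methylene end of the alkene. N3-C2 joins the nitrogen end of the diazo compound to the alkene carbon that bears the two groups. C4-N7 drops to a single bond, and C9-C2 drops to a single bond. N7-N3 is drawn as a double bond on both sides of the arrow. Every atom of both molecules stays in the product. The product is a five-membered ring holding two neighbouring nitrogens, and these carry no formal charge. C4 now bears the acetyl group, one hydrogen and its new bond to C9. C2 now bears the methyl group, the cyclopropyl group and its new bond to N3, so C4 and C2 are both stereocentres, with the configuration drawn. Counted from the separated molecules; in this class two molecules meet at the saddle point; all at B3LYP-D3(BJ)/def2-SVP, geometries and harmonic frequencies too, as ideal gases at 298.15 K and 1 atm each. From electronic to Gibbs free energy a barrier adds three changes: zero-point energy, thermal enthalpy, and entropy times minus the temperature. A correction of +14.0 kcal/mol leads from 15.4 kcal/mol in electronic energy to 29.4 kcal/mol in free energy. The entropy term alone comes to +13.3 kcal/mol: at the saddle point two molecules move as one unit, and free motion has turned into vibration. 641 reactions counted for the class: a median correction of +14.4 kcal/mol, four in five between +13.4 kcal/mol and +15.5 kcal/mol; here it lies inside that range. Adding 14.4 kcal/mol to the electronic barrier of each of these reactions gave the one in free energy to within 1.1 kcal/mol in at least four cases in five: the margin to keep. Here: 15.4 kcal/mol plus 14.4 kcal/mol makes 29.8 kcal/mol, against 29.4 kcal/mol computed: 0.4 kcal/mol apart, inside the margin.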